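`CC(=O)[CH:6]=[N+:5]=[N-:4].C/[N:3]=[CH:9]/CC(F)F`

Which bonds have to be made here, and which have to change, among the atoms labelled C6, C9, N3, N4 and N5? Look at the reaction as drawn: `CC(=O)[CH:6]=[N+:5]=[N-:4].C/[N:3]=[CH:9]/CC(F)F>>CC(=O)[C@H:6]1[N:5]=[N:4][N:3](C)[C@H:9]1CC(F)F`. The step drawn here, read from left to right, is a 1,3-dipolar cycloaddition of a diazo compound to an imine.

Now count with me. Two bonds form: C6-C9 and N4-N3. Neither exists on the left of the arrow. And the bonds already there? None of them breaks. C6-N5 drops to a single bond, and C9-N3 drops to a single bond. N5-N4 is drawn as a double bond on both sides of the arrow, and the drawing alone tells you nothing further about it.

What does each molecule bring to the reacting atoms? Take the diazo compound `CC(=O)[CH:6]=[N+:5]=[N-:4]`. Its reacting chain runs C6, N5, N4, with a formal positive charge on N5 and a formal negative charge on N4. C6 holds one hydrogen and an acetyl group, so a ketone carbonyl stands directly next to C6. Now take the imine `C/[N:3]=[CH:9]/CC(F)F`. N3 carries a methyl group. C9 holds one hydrogen and a carbon chain: a methylene group, and beyond it a carbon bearing two fluorine atoms and a hydrogen. Where are the fluorines, then? They are on the end carbon of that chain, and C9 itself carries none.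

What comes out on the right? The product is `CC(=O)[C@H:6]1[N:5]=[N:4][N:3](C)[C@H:9]1CC(F)F`. Walk around its five-membered ring: C6, N5, N4, N3, C9, and back to C6. That makes three nitrogens and two carbons, and the formal charges are gone. The acetyl group is still on C6, the methyl group is still on N3, and the fluorinated chain is still on C9. Each of the two ring carbons keeps its hydrogen and is drawn as a stereocentre.

Between the two ends lies the saddle point. There the reacting atoms form a ring of five atoms, and the carbonyl of the acetyl group lies s-cis to C6-N5. How far along the path from one end to the other does that saddle point lie, and where does this step stand among its class?

Counted from the complex of the two partners, the energies are electronic, at B3LYP-D3(BJ)/def2-SVP in the gas phase; how far a bond has come is measured by the share made of its change in Wiberg bond order from end to end of the path. This step's barrier is 28.9 kcal/mol and its reaction energy -7.1 kcal/mol. The saddle point has C6-C9 at 2.06 Å (bond order 0.47) and N4-N3 at 2.06 Å (bond order 0.39). At the saddle point the two forming bonds have come 40% of their way on the mean; its class, 53 steps computed alike, has a median of 37%, with eight of ten from 33% to 41%: this step lies at the upper edge of that span, within a point of its end. These steps split at their median reaction energy, -14.6 kcal/mol: the more downhill half has its saddle points at a median of 34%, the other half at 40%: in this class the bonds have come less far at the saddle points of the more downhill steps; this step is of the less downhill half. Three classes computed alike, in the order of their median reaction energies, each with that median and with the median of how far the bonds have come at its saddle points: a 1,2-shift of hydrogen in a singlet carbene, 127 steps: -55.2 kcal/mol, 48%; this step's class, 53 steps: -14.6 kcal/mol, 37%; a 1,3-borotropic shift of an allylboron compound, 135 steps: +4.5 kcal/mol, 54%. In 60 of every 100 steps of this step's class the bond that stands in C6-C9's place is further along at the saddle point than the one in N4-N3's, in 0 the other way round; in 40 the two are level or no call can be made; for this step no call can be made. On a next step of this step's class allow for 4 points to either side of the class's median: eight of ten or more of its steps lie within that; less far the more downhill that next step is.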